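`COC(=O)CC[C:7](=[O:8])[CH2:2][SiH3:5]>>COC(=O)CC[C:7]([O:8][SiH3:5])=[CH2:2]`

`c1cncc(C[C:7](=[O:8])[CH2:2][SiH3:5])c1>>c1cncc(C[C:7]([O:8][SiH3:5])=[CH2:2])c1`

As drawn, from left to right, either reaction is a 1,3-shift of a silyl group from carbon to oxygen.

Both members share one reacting core: a ketone whose carbonyl carbon C7 is double-bonded to O8 and joined to the methylene carbon C2, which carries a silyl group through Si5, a silicon atom with three hydrogens. In both reactions the Si5-O8 bond forms and the Si5-C2 bond breaks, while C2-C7 rises to a double bond and C7-O8 drops to a single bond. C7 also bears a second substituent, an unlabelled methylene carbon, present in both molecules. The one group that is changed stands on that methylene. In the (methoxycarbonyl)methyl member it is another methylene carrying a methyl ester, with the ester carbonyl carbon three bonds from C7. In the 3-pyridyl member it is a pyridine ring, six-membered with one nitrogen atom, bound through a carbon separated from that nitrogen by one ring carbon. In each molecule the unlabelled methylene stands between the group and C7, and no bond of the group forms or breaks. Each product is a silyl enol ether with a terminal methylene at C2, and the ester and the ring stand as drawn in the reactants.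

Each structure is the one optimised in the gas phase, with the solvent model added by a single-point calculation; electronic energy and the level B3LYP-D3(BJ)/def2-SVP apply to every barrier here; a gap is called only where it is larger than 1.0 kcal/mol; the zero of both barriers is the reactant at its lowest located minimum.

In the gas phase one finds a barrier of 32.2 kcal/mol for the (methoxycarbonyl)methyl member and of 33.1 kcal/mol for the 3-pyridyl member: the two lie 0.9 kcal/mol apart, too close to call.

The barriers in a conductor-like polarizable continuum model of acetonitrile are 32.0 kcal/mol for the (methoxycarbonyl)methyl member and 33.9 kcal/mol for the 3-pyridyl member: the (methoxycarbonyl)methyl member has the lower barrier, by 1.9 kcal/mol.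

From the gas phase to the conductor-like model of acetonitrile the (methoxycarbonyl)methyl member's barrier moves by -0.2 kcal/mol and the 3-pyridyl member's by +0.8 kcal/mol; the 3-pyridyl member's barrier less the (methoxycarbonyl)methyl member's makes a gap of +0.9 kcal/mol before the change and of +1.9 kcal/mol after, a move of 1.0 kcal/mol.

Over 196 counted pairs, made of 185 reactions of this class, the sizes of the moves have these medians: 0.8 kcal/mol for a barrier, 0.5 kcal/mol for a gap; for eight of ten gaps the move is 0.9 kcal/mol or less; where the gap is called in the gas phase, in 127 pairs, the order holds in the conductor-like model of acetonitrile in 114, turns in none and is too close to call in 13; the class's count takes in this pair too.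

If a further pair of this class is in question, the gap in the gas phase stands for the gap in the conductor-like model of acetonitrile, give or take 0.9 kcal/mol in eight cases of ten; the barriers themselves move somewhat further: 0.8 kcal/mol in the median against 0.5 kcal/mol, less than twice as far; none of these numbers says how accurate the continuum model is.

For this pair the gap's move is 1.0 kcal/mol: beyond the 0.9 kcal/mol that covers eight cases of ten; too close to call in the gas phase, the pair's order is called in the conductor-like model of acetonitrile: the (methoxycarbonyl)methyl member has the lower barrier.

How often such an estimate holds was counted on some computed cases of the class; for further cases it may hold less often.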